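How high is the barrier for closing this azide onto its ring, and how much does that number depend on the level of theory?

Let us start with the drawing, before any energy: `Cc1cc(-c2c(F)c(F)c(F)c(F)c2F)c[c:5]([N:4]=[N+:1]=[N-:6])[n:7]1>>Cc1cc(-c2c(F)c(F)c(F)c(F)c2F)c[c:5]2[n:4][n:1][n:6][n:7]12`. On the left, C5 belongs to a six-membered ring and carries the azide group through N4, with N1 in the middle of the chain and N6 at its end. N7 is the ring nitrogen right beside C5. The other neighbour of N7 carries a methyl group, and the ring carbon opposite N7 carries a phenyl ring with five fluorines. On the right, N6 is bonded to N7, and a new five-membered ring, made of C5, N4, N1, N6 and N7, shares an edge with the old ring. The bond drawn as new is N7-N6.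

The step drawn here, read from left to right, is an azide-tetrazole ring closure.

The saddle point and the minima on both sides of it were optimised at B3LYP-D3(BJ)/def2-SVP. Each of the other levels we will visit is a single point on those same structures: the atoms stay where that optimisation left them, and only the energy recipe is new. That leaves two open questions for you to keep in mind. How high does the saddle point stand above the reactant, and where does the product lie relative to the reactant? And how far do those two numbers shift from level to level?

One convention comes before the numbers: unless something else is named, barriers are counted from the reactant at its lowest located minimum and given in electronic energy, in the gas phase, at B3LYP-D3(BJ)/def2-SVP.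

We begin at home, with the level of the geometry itself, where the ring closure has a barrier of 20.0 kcal/mol at B3LYP-D3(BJ)/def2-SVP in the gas phase, in electronic energy, above the reactant at its lowest located minimum. The passage from azide to closed ring carries a reaction energy of -0.3 kcal/mol at B3LYP-D3(BJ)/def2-SVP in the gas phase, in electronic energy, between the reactant and the product, each at its lowest located minimum.

Now take the single point whose name stays in the same family. There the closure has a barrier of 18.1 kcal/mol at B3LYP/6-31G(d)//B3LYP-D3(BJ)/def2-SVP in the gas phase, in electronic energy, above the reactant at its lowest located minimum. Going from B3LYP-D3(BJ)/def2-SVP to B3LYP/6-31G(d)//B3LYP-D3(BJ)/def2-SVP, in electronic energy in the gas phase, lowers the barrier, counted from the reactant at its lowest located minimum, by 1.9 kcal/mol. For the whole step, this single point brings a reaction energy of -2.5 kcal/mol at B3LYP/6-31G(d)//B3LYP-D3(BJ)/def2-SVP in the gas phase, in electronic energy, between the reactant and the product, each at its lowest located minimum.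

What comes from a different family of names? The next single point assigns the closure a barrier of 19.6 kcal/mol at PBE0-D3(BJ)/def2-TZVP//B3LYP-D3(BJ)/def2-SVP in the gas phase, in electronic energy, above the reactant at its lowest located minimum. Going from B3LYP-D3(BJ)/def2-SVP to PBE0-D3(BJ)/def2-TZVP//B3LYP-D3(BJ)/def2-SVP, in electronic energy in the gas phase, moves the barrier, counted from the reactant at its lowest located minimum, by 0.4 kcal/mol: the two values count as about the same. The same structures, taken from reactant to product, then carry a reaction energy of -5.5 kcal/mol at PBE0-D3(BJ)/def2-TZVP//B3LYP-D3(BJ)/def2-SVP in the gas phase, in electronic energy, between the reactant and the product, each at its lowest located minimum.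

One single point remains, from a third family. It assigns the closure a barrier of 20.6 kcal/mol at ωB97X-D/6-311+G(d,p)//B3LYP-D3(BJ)/def2-SVP in the gas phase, in electronic energy, above the reactant at its lowest located minimum. Going from B3LYP-D3(BJ)/def2-SVP to ωB97X-D/6-311+G(d,p)//B3LYP-D3(BJ)/def2-SVP, in electronic energy in the gas phase, moves the barrier, counted from the reactant at its lowest located minimum, by 0.6 kcal/mol: the two values count as about the same. For the whole step it brings a reaction energy of -4.2 kcal/mol at ωB97X-D/6-311+G(d,p)//B3LYP-D3(BJ)/def2-SVP in the gas phase, in electronic energy, between the reactant and the product, each at its lowest located minimum.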